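`FC(F)[C:9]#[N+:5][S-:2].CC(=O)O[C:6]1=[CH:7]CCC1`

Two bonds have to be made here, C9-C7 and S2-C6, and none is drawn as broken outright: `FC(F)[C:9]#[N+:5][S-:2].CC(=O)O[C:6]1=[CH:7]CCC1>>CC(=O)O[C@:6]12CCC[C@H:7]1[C:9](C(F)F)=[N:5][S:2]2`. Check the drawing atom by atom, and trust nothing that it does not show. In the first reactant C9 carries the difluoromethyl group and is triply bonded to N5; N5 bears a formal positive charge and is joined to S2, which bears a formal negative charge. In the second reactant C6 carries the oxygen of the acetate ester group and is doubly bonded to C7, which bears one hydrogen. The ring of that reactant has five members. On the product side C9-N5 is drawn double, and C7-C6 drops to a single bond. C6 now holds S2 and the acetate oxygen; C7 holds C9 and its hydrogen. The atoms S2, N5, C9, C7 and C6 close a new ring. The product as drawn has two five-membered rings that share one bond.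

As drawn, from left to right, this step is a 1,3-dipolar cycloaddition of a nitrile sulfide to an alkene.

A drawing carries no energies and no distances; the terms of every number come now. Unless the sentence names something else, read every energy as electronic energy at B3LYP-D3(BJ)/def2-SVP in the gas phase and every barrier as measured from the complex of the two partners. The bond orders are of Wiberg's kind, in the IAO basis and the charges are IAO charges.

The bonds to watch are C9-C7 and S2-C6, the two that are new. Where does the transition state lie? The transition state comes at 24% of the stretch of the path in which the bonds change. And how far apart do C9 and C7 stand there, and S2 and C6? Once 24% of the stretch of the path in which the bonds change lies behind, the electronic energy at B3LYP-D3(BJ)/def2-SVP in the gas phase has come to 11.6 kcal/mol above the complex of the two partners; C9-C7 measures 2.15 Å (bond order 0.31), S2-C6 measures 3.03 Å (0.18). What height does that make the climb? The climb comes out as a barrier that comes to 11.6 kcal/mol above the complex of the two partners, in electronic energy at B3LYP-D3(BJ)/def2-SVP in the gas phase. Beside it stands a barrier that comes to 14.7 kcal/mol above the complex of the two partners, in electronic energy at ωB97M-V/def2-TZVP//B3LYP-D3(BJ)/def2-SVP in the gas phase.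

A doubter will want a measure of progress at that saddle point as well. How far have the two forming bonds come there? The two forming bonds have made 25% of their change in bond order at the transition state, on average: by that measure (under 40% early, over 60% late) it is early; where it lies on the way, in per cent of the stretch, is another measure. The path has a single stage.

That leaves the sequence. Do C9-C7 and S2-C6 change at one time, or does one go ahead of the other? Along the path C9-C7 changes before S2-C6. At what points do they reach the middle of their change? C9-C7 reaches half of its change at 33% of the stretch of the path in which the bonds change, and S2-C6 reaches half of its change at 50% of that stretch.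

What do the lengths and orders of C9-C7 and S2-C6 say near the middle of the stretch? Once 49% of the stretch of the path in which the bonds change lies behind, the electronic energy at B3LYP-D3(BJ)/def2-SVP in the gas phase has come to 0.2 kcal/mol below the complex of the two partners; C9-C7 measures 1.72 Å (bond order 0.79), S2-C6 measures 2.82 Å (0.45). At 49% of that stretch the path is not yet at its end: the energy there lies 39.8 kcal/mol above the minimum at the product end of the path. The calculation gives a reaction energy of -40.0 kcal/mol between the minima at the two ends of the path, in electronic energy at B3LYP-D3(BJ)/def2-SVP in the gas phase. With the geometries unchanged, a better level, ωB97M-V/def2-TZVP, gives this step a reaction energy of -51.4 kcal/mol.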